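`Cc1cccc(Oc2c([CH:6]=[O:5])c(C)nn2-c2ccccc2)c1.[RuH2:3]<-1<-2(<-[C-]#[O+])<-[NH:4](CC[P]1(C)C)CC[P]2(C)C`

On both sides of this step the pyrazole ring keeps its phenyl group on nitrogen, its methyl group and its tolyloxy group, and Ru3 keeps a second, unnamed hydride together with all its ligands. An aldehyde on that pyrazole and a ruthenium dihydride complex make up the left side of the scheme: `Cc1cccc(Oc2c([CH:6]=[O:5])c(C)nn2-c2ccccc2)c1.[RuH2:3]<-1<-2(<-[C-]#[O+])<-[NH:4](CC[P]1(C)C)CC[P]2(C)C>>Cc1cccc(Oc2c([CH2:6][O-:5])c(C)nn2-c2ccccc2)c1.[RuH+:3]<-1<-2(<-[C-]#[O+])<-[P](CC[NH:4]2CC[P]1(C)C)(C)C`. The step is the shift of a hydride from a pincer complex of ruthenium to a carbonyl group, as far as the ion pair. The two drawn molecules form a single complex at the start. The geometries and energies rest on OrbMol v2, a neural network potential.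

The aldehyde group occupies the ring carbon between the carbon with the methyl group and the carbon with the tolyloxy group, and its carbon C6 is the atom that receives the hydride. In the starting complex Ru3 carries carbon monoxide and an amine pincer with two dimethylphosphino arms. The nitrogen of that pincer, N4, bears H4, and H3 is one of the hydrides on the metal. As the drawing has it, C6-H3 forms while Ru3-H3 breaks.

The scheme leaves several matters open. Does H3 part from Ru3 entirely by the end of the step? Does H4 take any part, and where does it finish? How far has H3 travelled at the transition state, and in what kind of path between Ru3 and C6? Does the pincer stay attached to the metal along the way?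

In the reactant form, C6 and O5 make up the aldehyde group, and both partners are uncharged overall. In the product form, C6 carries the former H3 as a new member of an alkoxide group, O5 bears the negative charge, and Ru3 bears the positive one. The drawing omits it, but at the end H3 is still held by Ru3 as well. H4 stays on N4, and at the end it holds O5 in an ion pair, and its own move was not followed. Bond lengths at the start and the end are left out, as too few were checked.

The geometry of the saddle point gives the fullest picture. C6-H3 is 1.59 Å in the transition structure, and at the saddle point Ru3-H3 comes to 1.76 Å. The angle Ru3-H3-C6 is 140° in the transition state. O5···H4 is 1.91 Å at the transition state, and at the transition state N4-H4 stands at 1.03 Å. At the transition state the angle N4-H4-O5 comes to 144°. At the transition state O5-C6 comes to 1.25 Å, and at the transition state Ru3-N4 is 2.18 Å.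

OrbMol v2 approximates ωB97M-V/def2-TZVPD; a small network taught at that level on similar steps corrected its electronic energies. How far above the start does the path climb, and where does the end lie? The zero is the starting minimum, with gas-phase electronic energy. The hydride shift passes through a saddle point 6.7 kcal/mol above the start. The start is one located arrangement of the partners, in one conformer, which need not be the lowest. The end lies 4.4 kcal/mol above the start. In one direction, forward or back, the barrier is near the error of the method. Electronic energies contain no zero-point energy, and a hydrogen moves in this step.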